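`CC(C)(C)/[CH:3]=[CH:7]/[CH2:2][O:9][C:5](C(F)(F)F)=[NH:8]`

One bond has to be made, N8-C3, and one has to be broken, O9-C2, in this reaction: `CC(C)(C)/[CH:3]=[CH:7]/[CH2:2][O:9][C:5](C(F)(F)F)=[NH:8]>>CC(C)(C)[C@H:3]([CH:7]=[CH2:2])[NH:8][C:5](C(F)(F)F)=[O:9]`. The step drawn here, read from left to right, is a [3,3]-sigmatropic rearrangement of an allylic imidate to an amide (the Overman type). The reactant `CC(C)(C)/[CH:3]=[CH:7]/[CH2:2][O:9][C:5](=[NH:8])C(F)(F)F` is an open chain of six reacting atoms, with N8 at one end and C3 at the other. Its imidate carbon C5 carries the trifluoromethyl group, a double bond to N8 and a single bond to O9. N8 bears one hydrogen. O9 is bonded to the methylene carbon C2, and C2 is bonded to C7. C7 is joined to C3 by a double bond, drawn trans. C3 carries one hydrogen and the tert-butyl group. In the step, C5-O9 rises to a double bond and N8-C5 drops to a single bond. C2-C7 rises to a double bond and C7-C3 drops to a single bond. The product `[CH2:2]=[CH:7][C@H:3]([NH:8][C:5](=[O:9])C(F)(F)F)C(C)(C)C` is an amide with a carbonyl at C5. C3 is a stereocentre as drawn, bearing N8, the tert-butyl group, one hydrogen and a vinyl group made up of C7 and a methylene end, C2.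

One level throughout, B3LYP-D3(BJ)/def2-SVP, gas phase, geometries and harmonic frequencies included; in this class one molecule passes through the saddle point; each barrier is taken from the reactant at its lowest located minimum. Vibrations keep half a quantum each even at absolute zero: the zero-point energy; its change on the way to the saddle point goes into the barrier. This step's barrier is 28.9 kcal/mol in electronic energy and 27.4 kcal/mol with zero-point energy: a correction of -1.5 kcal/mol. Among 226 steps of this class the correction runs from -1.7 kcal/mol to -0.9 kcal/mol in four cases of five, with -1.2 kcal/mol as its median; the step told here lies inside that range. With only the electronic barrier of a further step in hand: take off 1.2 kcal/mol, keep 0.5 kcal/mol as margin; at least four of five counted steps lay inside. Tried on this step: 28.9 kcal/mol with 1.2 kcal/mol taken off comes to 27.7 kcal/mol; the calculation gives 27.4 kcal/mol: 0.3 kcal/mol off, inside the margin.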